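On the board we have an allyl vinyl ether: a carbon bearing a para-chlorophenyl ring, a vinyl group and a vinyloxy group. The product is an open-chain aldehyde whose new alkene sits next to the aryl ring. Here is the whole reaction, `Clc1ccc([C@H:7]([O:9][CH:3]=[CH2:2])[CH:8]=[CH2:1])cc1>>Clc1ccc(/[CH:7]=[CH:8]\[CH2:1][CH2:2][CH:3]=[O:9])cc1`. One bond forms, C2-C1, and one breaks, O9-C7, and the reacting atoms make a ring of six atoms at the transition state, a boat.

Reactant end of the path, transition state, product end: in that order, the labelled atoms' IAO charges, at B3LYP-D3(BJ)/def2-SVP, in e: C2 -0.39, -0.34, -0.29; C3 0.06, 0.15, 0.27; O9 -0.34, -0.45, -0.37; C7 0.08, 0.01, -0.15; C8 -0.14, -0.17, -0.14; C1 -0.29, -0.22, -0.24. O9 is the ether oxygen of the drawing, held between the benzylic carbon C7 and the vinyl carbon C3, and it ends as the aldehyde oxygen. In the calculation, on the way to the transition state O9 has become more negative by 0.11 e: the largest such shift among the labelled atoms. Of the whole shift in charge on the labelled atoms about half lies before the transition state.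

The Wiberg bond orders (IAO basis, at B3LYP-D3(BJ)/def2-SVP) of the bonds that change, again at the reactant end of the path, the transition state and the product end: C2-C1 0.00, 0.25, 0.99; O9-C7 0.93, 0.36, 0.00; C3-O9 1.07, 1.40, 1.94; C7-C8 1.00, 1.34, 1.88; C2-C3 1.87, 1.54, 0.99; C8-C1 1.97, 1.59, 1.02. O9-C7 is the benzylic carbon-oxygen bond, with the chlorophenyl ring on its carbon end, and C2-C1 joins the two terminal methylene carbons of the vinyl groups. For these two bonds we read that at the transition state O9-C7, which breaks, has gone through 61% of its change in bond order, the most among the bonds that form or break, and C2-C1, which forms, through 25%, the least. A synchronicity of 1 would mean that the bonds that form or break (C2-C1 and O9-C7) have all gone through the same share of their change in bond order at the transition state; it is 0.58, and the bonds that only change their order are not counted in it. We come back to the oxygen, which keeps C3 as a neighbour on both sides of the arrow. Added up over the changing bonds that end at one atom, the Wiberg orders at the reactant end of the path, at the transition state and at the product end come to: O9 (O9-C7 and C3-O9): 2.00, 1.76, 1.94, lowest at the transition state. For the climb from the ether to this boat-shaped ring of six atoms, the calculation gives a barrier in electronic energy above the reactant at its lowest located minimum at ωB97M-V/def2-TZVP//B3LYP-D3(BJ)/def2-SVP in the gas phase that comes to 36.4 kcal/mol.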